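In `N[NH:3][CH:7]=O.N/[CH:1]=[CH:2]\N>>N[C@H:1]([CH:7]=O)[C@@H:2](N)[NH:3]N`, C7-C1 and N3-C2 have to be made and N3-C7 has to be broken: how far does the barrier of this step depend on the calculation behind it, and what should I allow for on a next step of its kind?

In this step a carbon-carbon bond forms, a carbon-nitrogen bond forms, a carbon-nitrogen bond breaks and a carbon-carbon double bond becomes a single bond; the steps of its class, steps that start from two molecules, taken from a public data set and computed anew, all share this pattern of bonds between the same elements. The sorting looks at the changing bonds and at which of them share an atom, at nothing beyond in the molecules; the members hold up to 10 non-hydrogen atoms.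

Take `N[NH:3][CH:7]=O`, the formyl derivative of hydrazine. Its N3 carries one hydrogen and a terminal amino group, and N3-C7 ties that nitrogen to the formyl carbon C7, which carries one hydrogen and a double-bonded oxygen. The other molecule, `N/[CH:1]=[CH:2]\N`, is a diaminoethene: C1 and C2 are joined by a double bond, each carries one hydrogen and one amino group, and the two amino groups are drawn cis. Neither molecule carries a formal charge. In the step N3-C7 breaks, C7 forms a new bond to C1, N3 forms a new bond to C2, and C2-C1 drops to a single bond. The reacting atoms N3, C7, C1 and C2 form a ring of four atoms at the saddle point. In the product C1 bears the formyl group, and C2 bears the hydrazine unit through N3; both carbons are drawn as stereocentres.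

The geometries come from B3LYP-D3(BJ)/def2-SVP; the barriers, electronic energies in the gas phase, count from the separated molecules. Between M06-2X/def2-TZVP and ωB97M-V/def2-TZVP this step's barrier moves by -1.8 kcal/mol: from 32.0 kcal/mol to 30.2 kcal/mol. Eight of ten of the 217 steps of its class computed alike show a move between -2.0 kcal/mol and +0.2 kcal/mol, with a median of -0.9 kcal/mol: this step lies inside that span. The class's median move, -0.9 kcal/mol, is smaller than the allowance, so it is the allowance that counts; the barrier at ωB97M-V/def2-TZVP of a next step computed alike is estimated by its barrier at M06-2X/def2-TZVP with the class's median added, give or take 1.1 kcal/mol: eight of ten or more of the counted steps lay inside. With nothing added this step's barriers at M06-2X/def2-TZVP and at ωB97M-V/def2-TZVP lie 1.8 kcal/mol apart; the class's median added gives a sum of 31.1 kcal/mol, 0.9 kcal/mol away: within the allowance. This step is one of the 217 steps counted.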